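We start at the reactant end of the path, with the two molecules drawn on the board and every bond as the left side has it. We write the step out in full: `N#C[C:8]#[N+:9][O-:6].CC1(C)CC(C)(C)[C:1]1=[S:3]>>CC1(C)CC(C)(C)[C:1]12[O:6][N:9]=[C:8](C#N)[S:3]2`. As drawn, from left to right, this step is a 1,3-dipolar cycloaddition of a nitrile oxide to a thiocarbonyl group.

Let us take the left side one molecule at a time. In `N#C[C:8]#[N+:9][O-:6]` we have a short chain of atoms: C8 carries a cyano group, a triple bond joins C8 to N9, and a single bond joins N9 to O6, with the formal plus charge on N9 and the formal minus charge on O6. In `CC1(C)CC(C)(C)[C:1]1=[S:3]` we count a four-membered ring of carbon atoms. C1 belongs to that ring and holds S3 by a double bond. The two ring carbons next to C1 each bear two methyl groups, and the ring carbon opposite C1 is a methylene group.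

Now the right side, `CC1(C)CC(C)(C)[C:1]12[O:6][N:9]=[C:8](C#N)[S:3]2`. Two bonds form, C8-S3 and O6-C1. A new ring of five atoms appears, running through C1, O6, N9, C8 and S3, and C1 now stands in both rings. S3-C1 drops to a single bond. C8-N9, triple on the left, is double on the right, and the formal charges are gone. The cyano group stays on C8.

One convention goes on the board now: energies are given in electronic energy at B3LYP-D3(BJ)/def2-SVP in the gas phase and a barrier is counted from the complex of the two partners, unless something else is named. A second goes beside it: bond orders are Wiberg bond orders in the IAO basis.

We turn to the atom pairs of the two new bonds, S3 with C8 and O6 with C1. 1% of the way along the stretch of the path in which the bonds change, the electronic energy at B3LYP-D3(BJ)/def2-SVP in the gas phase lies 7.7 kcal/mol above the complex of the two partners; C8-S3 measures 2.67 Å (bond order 0.08), O6-C1 measures 2.91 Å (0.04).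

Where on the way does the transition state lie? The transition state comes at 24% of the stretch of the path in which the bonds change. How high is that saddle point? The calculation gives a barrier of 12.0 kcal/mol at B3LYP-D3(BJ)/def2-SVP in the gas phase, in electronic energy, above the complex of the two partners. Beside it stands a barrier of 14.2 kcal/mol at ωB97M-V/def2-TZVP//B3LYP-D3(BJ)/def2-SVP in the gas phase, in electronic energy, above the complex of the two partners.

And at that saddle point, which of the two new bonds has come further? At the transition state, C8-S3 is further along than O6-C1. Do C8-S3 and O6-C1 change together, or one after the other? Along the path O6-C1 lags behind C8-S3. On the stretch itself, C8-S3 has made half of its change by 34% of the stretch of the path in which the bonds change, and O6-C1 has made half of its change by 64% of that stretch. The path runs in one stage.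

We look again at C8-S3 and O6-C1, the two bonds of the new ring. 77% of the way along the stretch of the path in which the bonds change, the electronic energy at B3LYP-D3(BJ)/def2-SVP in the gas phase lies 7.3 kcal/mol below the complex of the two partners; C8-S3 measures 1.83 Å (bond order 0.93), O6-C1 measures 1.95 Å (0.60). The point at 77% of that stretch is not the path's end: its energy stands 22.4 kcal/mol above the minimum at the product end of the path. The step as a whole comes with a -29.7 kcal/mol reaction energy at B3LYP-D3(BJ)/def2-SVP in the gas phase, in electronic energy, between the minima at the two ends of the path. B3LYP-D3(BJ)/def2-SVP puts this step's reaction energy too high: on the same geometries ωB97M-V/def2-TZVP gives -42.0 kcal/mol.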